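The reaction as drawn is `C=[C:7](C)[NH:6]/[CH:8]=[N:3]/C>>[H]/[N:6]=[CH:8]/[N:3](C)[C:7](=C)C`: the singly bonded nitrogen N6 carries one hydrogen and an isopropenyl group attached through C7, and C7 itself bears a methyl group and a double bond to a methylene end, while the doubly bonded nitrogen N3 carries a methyl group and C8, between the two nitrogens, carries one hydrogen. A class here gathers steps in which the same bonds change; in this step a carbon-nitrogen bond forms, a carbon-nitrogen bond breaks, a carbon-nitrogen single bond becomes a double bond and a carbon-nitrogen double bond becomes a single bond; its fellow members are steps that start from one molecule, from two public data sets, recomputed here. The sorting looks at the changing bonds and at which of them share an atom, at nothing beyond in the molecule; the members hold up to 9 non-hydrogen atoms. The reactant is a formamidine: C8 is joined to N6 by a single bond and to N3 by a double bond. The product is an isomer of the reactant, with the same atoms connected differently. The alkene carbon C7 starts out on N6 and ends on N3, a shift of the isopropenyl group from one nitrogen of the amidine to the other. Both nitrogens are bonded to C8, so the shift links atoms one carbon apart. N6-C7 breaks and C7-N3 forms. In the same step, N6-C8 rises to a double bond and C8-N3 drops to a single bond. At the saddle point C7, N6, C8 and N3 make up a ring of four atoms. In the product, N3 bears three carbon substituents, and N6 bears its hydrogen and the new double bond to C8. The geometries come from B3LYP-D3(BJ)/def2-SVP; the barriers, electronic energies in the gas phase, count from the minimum at the reactant end of the path. 63.3 kcal/mol at B3LYP-D3(BJ)/def2-SVP, 61.2 kcal/mol at ωB97M-V/def2-TZVP: this step's barrier moves by -2.1 kcal/mol between the two. The 83 steps of its class computed alike show -0.6 kcal/mol in the median for that change, eight of ten between -2.2 kcal/mol and +4.5 kcal/mol: this step lies inside that span. Here the allowance outweighs the class's median move, -0.6 kcal/mol; for a next step computed alike expect the barrier at ωB97M-V/def2-TZVP within 5.1 kcal/mol of its barrier at B3LYP-D3(BJ)/def2-SVP plus the class's median: eight of ten or more of the counted steps lay inside. With nothing added this step's barrier at B3LYP-D3(BJ)/def2-SVP lies 2.1 kcal/mol from the one at ωB97M-V/def2-TZVP; the class's median brings it to 62.7 kcal/mol, which is 1.5 kcal/mol off: within the allowance. This step is itself among the 83 steps counted.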